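The bonds to make and break can be read from the labels of this reaction, `N#CC[CH:2]=[CH2:10].C[C:4](=[O:5])[O:6][OH:8]>>N#CC[C@@H:2]1[CH2:10][O:8]1.C[C:4]([OH:5])=[O:6]`: C10-O8, C2-O8 and H8-O5 form, while O8-H8 and O8-O6 break. The step drawn here, read from left to right, is an epoxidation of an alkene by a peracid (the Prilezhaev reaction).

What are you looking at on the left? The alkene is `[CH2:10]=[CH:2]CC#N`, a chain of four carbons with a carbon-carbon double bond at one end and a cyano group at the other. That double bond joins C2 and C10. C10 is a methylene end: it bears two hydrogens. C2 bears one hydrogen and a methylene group, and that methylene group carries the cyano group. The cyano group therefore stands one carbon away from C2.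

And the partner? The peracid is `C[C:4](=[O:5])[O:6][OH:8]`. Walk along it from the methyl group: the methyl group sits on C4, C4 has a double bond to O5 and a single bond to O6, O6 is bonded to O8, and O8 is bonded to H8.

Now follow O8. On the left it has two neighbours, O6 and H8. On the right it has two neighbours again, C2 and C10. The alkene product is `N#CC[C@@H:2]1[CH2:10][O:8]1`, an epoxide with a three-membered ring of two carbons and one oxygen. In it, C10-C2 drops to a single bond. C2 now has four different neighbours: O8, C10, its hydrogen and the methylene group that carries the cyano group. C10 is still a methylene carbon, now bonded to O8.

Where does H8 go? It moves from O8 to O5, so the remainder of the peracid comes out as `C[C:4](=[O:6])[OH:5]`, a carboxylic acid. What happens around C4? C4-O5 drops to a single bond, and O6-C4 rises to a double bond. The oxygen that carried the double bond in the peracid, O5, is the hydroxyl oxygen of the acid, and O6 is its carbonyl oxygen. The methyl group on C4 and the cyano group stand unchanged on both sides of the arrow.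

A bond's progress is the share made of its change in Wiberg bond order from end to end of the path; the energies, electronic, in the gas phase, at B3LYP-D3(BJ)/def2-SVP, count from the complex of the two partners. 20.9 kcal/mol up to the saddle point, -55.6 kcal/mol from end to end of the path. The saddle point has C10-O8 at 2.07 Å (bond order 0.34), C2-O8 at 1.98 Å (bond order 0.35), H8-O5 at 1.54 Å (bond order 0.20), O8-H8 at 1.03 Å (bond order 0.66) and O8-O6 at 1.86 Å (bond order 0.50). There the several forming and breaking bonds have come 32% of their way on the mean; in its class, 120 steps computed alike, the median is 28% and eight of ten lie between 23% and 32%: this step lies at the upper edge of that span. Up to a reaction energy of -52.6 kcal/mol, their median, these steps make up the more downhill half, with saddle points at a median of 27%; the other half at 29%: in this class the bonds have come less far at the saddle points of the more downhill steps; this step is of the more downhill half. Three classes, computed alike and ordered by their median reaction energies, each with that median and, behind it, the median of how far the bonds have come at its saddle points: this step's class, 120 steps: -52.6 kcal/mol, 28%; a transfer of two hydrogens from formic acid to a carbonyl group, drawn as one step, 66 steps: -17.7 kcal/mol, 42%; a Cope rearrangement, 509 steps: -2.0 kcal/mol, 49%.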